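As drawn, the first structure is the amino acid serine, `NC(CO)C(=O)O`; with labels on the atoms that take part it reads `O[C:2](=[O:1])[CH:6]([NH2:9])[CH2:5][OH:7]`. It is an open chain, and the drawing has neither a ring nor a formal charge. The carbon in the middle, C6, carries one hydrogen and three groups: the amino nitrogen N9, the carboxyl carbon C2 and the methylene carbon C5. C2 has a double bond to O1 and a single bond to an unlabelled hydroxyl oxygen. C5 bears the hydroxyl oxygen O7.

Labels run through the whole chain; which of several like atoms carries a label into the next step is our convention and no finding. From the first structure to the last, by the labels: C2-O7, C2-N9 and O1-C6 are there at the end and were not at the start; C6-C2, C5-O7 and N9-C6 were there at the start and are not at the end. Which of these changes belongs to which step? What molecules stand between the two ends, and how high is each saddle point?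

Now the first step. In step 1 C2-O7 forms and C6-C2 and C5-O7 break. The product side is two molecules, `C=CN` and `O=C(O)O`, with labels `[NH2:9][CH:6]=[CH2:5]` and `O[C:2](=[O:1])[OH:7]`. Every atom of the reactant is found in one or the other of them. In vinylamine C6 keeps N9, and C6-C5 rises to a double bond. In carbonic acid C2 carries O1 by the double bond, the unlabelled hydroxyl oxygen, and O7 as a further hydroxyl group. The hydroxyl group of O7 has changed its carbon: in the reactant it is on C5, in the product on C2. The hydrogen counts on C6, C5, N9 and O7 are drawn alike on both sides of this step. At the saddle point the reacting atoms C2, C6, C5 and O7 form a ring of four atoms. What do the three changing bonds look like there? The optimised structure has 1.58 Å for C2-O7 and 1.85 Å for C6-C2 and 1.97 Å for C5-O7 at the saddle point of step 1. A word on the other measures: the bond orders are of Wiberg's kind, in the IAO basis and the charges are IAO charges, at B3LYP-D3(BJ)/def2-SVP on the data set's geometries. The new bond shows a C2-O7 bond order of 0.67 at the saddle point of step 1, and the two breaking bonds show a C6-C2 bond order of 0.51 and a C5-O7 bond order of 0.37. The fourth side of the ring comes with a C6-C5 bond order of 1.27. How high does this saddle point stand?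

The energies are electronic energies, without zero-point or thermal corrections; the level is B3LYP-D3/TZVP, the medium the gas phase; a barrier counts from the side before its step, each molecule optimised on its own. The RGD1 data set reports no path followed from any of these saddle points at a DFT level: it tied each to its reaction by a trained classifier; the energies, at B3LYP-D3/TZVP, are the set's; the bond orders and charges, at B3LYP-D3(BJ)/def2-SVP on its geometries, are ours. The calculation finds a barrier of 68.3 kcal/mol for step 1. Between its two sides there is a reaction energy of 16.0 kcal/mol for step 1.

The second step has both of these molecules as its reactants. In step 2 C2-N9 and O1-C6 form and N9-C6 breaks. The product is one molecule, `C=COC(N)(O)O`, with labels `O[C:2]([O:1][CH:6]=[CH2:5])([OH:7])[NH2:9]`. Here C2 is a carbon with four single bonds: to N9, to O1, to O7 and to the unlabelled hydroxyl oxygen. C2-O1 drops to a single bond. O1 bridges C2 and the vinyl carbon C6, and the double bond from C6 to C5 is drawn as in the reactant. The amino group has changed its carbon: in the reactant N9 is on C6, in the product on C2, and O1 has the place on C6. The hydrogen counts on C6, N9 and O7 are drawn alike on both sides of this step. The product is an open chain with no ring. At the saddle point C2, O1, C6 and N9 form a ring of four atoms. How do the bonds of this ring look? The computed distances are 1.50 Å for C2-N9 and 1.74 Å for O1-C6 and 1.75 Å for N9-C6 at the saddle point of step 2. The two new bonds show a C2-N9 bond order of 0.86 and an O1-C6 bond order of 0.54, and the breaking bond shows an N9-C6 bond order of 0.60. The fourth side of this ring has a C2-O1 bond order of 1.09. For the energy, the computed result is a barrier of 55.7 kcal/mol for step 2. The other direction has a reverse barrier of 53.7 kcal/mol for step 2, with a reaction energy of 2.0 kcal/mol for step 2 between the two sides.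

With the last structure drawn, the two steps can be laid end to end. This chain is our joining of separate entries of the data set: one entry's product side is the next entry's reactant side, and its energies in the two entries agree within 0.05 kcal/mol. Whether a molecule would take this road is not something that the numbers say.

The first group of numbers is about the size of the rises and about where this chain of steps comes out. The largest barrier is step 1's, 68.3 kcal/mol; the largest rise, 71.7 kcal/mol, runs from the starting molecule to step 2's saddle point: judged by electronic energy, no step of this chain is called the slowest. For the rise alone: the largest rise from a point of this chain to a later saddle point is 71.7 kcal/mol, from the starting molecule to the saddle point of step 2. And for the last structure: this chain ends 18.0 kcal/mol above the starting molecule.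

The second group is about the two molecules in the middle and the saddle points on either side of them. Step 2's barrier, 55.7 kcal/mol, is counted from the products of step 1, which lie 16.0 kcal/mol above the starting molecule: so the saddle point of step 2 lies 71.7 kcal/mol above the starting molecule. Among all points, the highest point of this chain is the saddle point of step 2, 71.7 kcal/mol above the starting molecule. Seen from the middle, from the products of step 1 it is 52.2 kcal/mol back over step 1's saddle point and 55.7 kcal/mol on over step 2's: the way back is the lower one.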